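In `C[C:2](=O)[O:8]/[CH:5]=[CH:9]\[CH:3]=[N:6]\c1ccc(C#N)cc1>>C[C:2](=O)[N:6](c1ccc(C#N)cc1)/[CH:3]=[CH:9]\[CH:5]=[O:8]`, the acetyl group sits on O8, and O8 is bonded to C5 of a chain of three carbons, C5, C9 and C3. C5 and C9 are joined by a double bond. C3 is double-bonded to the imine nitrogen N6, and N6 carries a phenyl ring with a cyano group in the para position. The step drawn here, read from left to right, is a 1,5-shift of an acyl group from oxygen to nitrogen. As drawn, N6-C2 forms and O8-C2 breaks. C5-O8 rises to a double bond, and so does C3-C9, while N6-C3 and C9-C5 each drop to a single bond.

From the structures one would expect N6 to be a poor donor, since conjugation with the aryl ring and the cyano group should weaken its lone pair. The departing oxygen should be a good leaving group, because it would become part of a conjugated aldehyde. The forecaster thought the cyclic geometry easy to reach from the conjugated reactant. The forecaster concluded that the barrier would come from a balance of the sluggish nucleophile against the favourable geometry and the good leaving group.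

For the reaction energy, the forecaster reasoned that an amide and a conjugated aldehyde would replace an enol ester and an imine. An amide carbonyl should be markedly stabler than an ester carbonyl, and the aldehyde carbon-oxygen double bond should be stronger than the imine carbon-nitrogen double bond. The forecaster expected a clearly downhill step.

What follows is electronic energy at ωB97M-V/def2-TZVP on geometries from B3LYP-D3(BJ)/def2-SVP in the gas phase wherever nothing else is named, with each barrier counted from the reactant at its lowest located minimum. The saddle point stands at a barrier of 17.0 kcal/mol in electronic energy above the reactant at its lowest located minimum at ωB97M-V/def2-TZVP//B3LYP-D3(BJ)/def2-SVP in the gas phase. The blind forecast of 28.0 kcal/mol for the barrier in electronic energy above the reactant at its lowest located minimum at ωB97M-V/def2-TZVP//B3LYP-D3(BJ)/def2-SVP in the gas phase was 11.0 kcal/mol too high. The next rung of the ladder is a barrier of 16.8 kcal/mol in electronic energy with zero-point energy above the reactant at its lowest located minimum at ωB97M-V/def2-TZVP//B3LYP-D3(BJ)/def2-SVP in the gas phase. Then comes a barrier of 16.0 kcal/mol in enthalpy above the reactant at its lowest located minimum at ωB97M-V/def2-TZVP//B3LYP-D3(BJ)/def2-SVP in the gas phase.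

The free energy of activation is the difference in Gibbs free energy between the saddle point and the reactant minimum, with thermal and entropic terms included beside the electronic energy. The calculation places a barrier of 19.1 kcal/mol in free energy (harmonic, 1 atm) above the reactant at its lowest located minimum at ωB97M-V/def2-TZVP//B3LYP-D3(BJ)/def2-SVP in the gas phase. Going from electronic energy to free energy (harmonic, 1 atm) at B3LYP-D3(BJ)/def2-SVP in the gas phase raises the barrier, counted from the reactant at its lowest located minimum, by 2.1 kcal/mol. The treatment of the low modes brings a barrier of 18.2 kcal/mol in free energy (low modes after Grimme, 1 atm) above the reactant at its lowest located minimum at ωB97M-V/def2-TZVP//B3LYP-D3(BJ)/def2-SVP in the gas phase. The other standard state brings a barrier of 19.1 kcal/mol in free energy (harmonic, 1 M) above the reactant at its lowest located minimum at ωB97M-V/def2-TZVP//B3LYP-D3(BJ)/def2-SVP in the gas phase and a barrier of 18.2 kcal/mol in free energy (low modes after Grimme, 1 M) above the reactant at its lowest located minimum at ωB97M-V/def2-TZVP//B3LYP-D3(BJ)/def2-SVP in the gas phase.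

The step ends with a reaction energy of -2.4 kcal/mol in electronic energy between the minima at the two ends of the path at ωB97M-V/def2-TZVP//B3LYP-D3(BJ)/def2-SVP in the gas phase. The geometry method alone gives a reaction energy of -3.5 kcal/mol in electronic energy between the minima at the two ends of the path at B3LYP-D3(BJ)/def2-SVP in the gas phase. The calculation also holds a reaction energy of -1.1 kcal/mol in electronic energy between the separate, relaxed molecules of the two sides at ωB97M-V/def2-TZVP//B3LYP-D3(BJ)/def2-SVP in the gas phase. The blind forecast of -12.0 kcal/mol for the reaction energy in electronic energy between the separate, relaxed molecules of the two sides at ωB97M-V/def2-TZVP//B3LYP-D3(BJ)/def2-SVP in the gas phase was 10.9 kcal/mol too low.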